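Question: what barrier and what transition state belong to the step `[H]/[N:6]=[CH:7]\N.C[CH2:1][N:8](N)[NH2:9]>>C/[CH:1]=[N:8]\N.N[CH:7]([NH2:6])[NH2:9]`?

The forecaster could see the two structures, the bonds that change, the level and the medium, and it could see no number of the calculation. Partner A is `[H]/[N:6]=[CH:7]\N`, which bears N6 and C7, and partner B is `C[CH2:1][N:8](N)[NH2:9]`, which bears C1, H1, N8 and N9. In partner B, C1 carries a methyl group and H1 and is bonded to N8, and N8 carries N9 and a second amino group. In partner A, N6 is doubly bonded to C7, and C7 carries an amino group. As drawn, C7-N9 and N6-H1 form while H1-C1 and N9-N8 break; C7-N6 drops to a single bond and C1-N8 rises to a double bond. The reacting atoms form a ring of six atoms at the transition state: H1, C1, N8, N9, C7 and N6.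

The forecaster reasoned that the cost would come from several bonds reorganising at once. It reasoned that carbon would be a poor donor of the hydrogen that must reach N6. The lone pairs on N8 and its second amino group should help push N9 out and should ease the new double bond to C1. The amino group on C7 should make that carbon less electrophilic and raise the cost of the addition. The forecaster inferred a figure for the barrier from these points. The forecaster pictured a saddle point central between reactants and products. The N9-N8 bond should be stretched past its normal length and should stay unbroken. The H1-C1 bond should be moderately elongated.

Now the calculation. Unless something else is named, an energy here is an electronic energy at ωB97M-V/def2-TZVP on geometries from B3LYP-D3(BJ)/def2-SVP in the gas phase, and a barrier is counted from the separated molecules. On the frontier orbitals, the gap from the HOMO of partner B to the LUMO of partner A at B3LYP-D3(BJ)/def2-SVP, 7.1 eV, is smaller than the gap from the HOMO of partner A to the LUMO of partner B at B3LYP-D3(BJ)/def2-SVP, 7.5 eV. The overall balance of the step is a reaction energy in electronic energy between the separate, relaxed molecules of the two sides at ωB97M-V/def2-TZVP//B3LYP-D3(BJ)/def2-SVP in the gas phase that comes to -21.0 kcal/mol. The climb comes out as a 66.7 kcal/mol barrier in electronic energy above the separated molecules at ωB97M-V/def2-TZVP//B3LYP-D3(BJ)/def2-SVP in the gas phase. The blind forecast of 37.0 kcal/mol for the barrier in electronic energy above the separated molecules at ωB97M-V/def2-TZVP//B3LYP-D3(BJ)/def2-SVP in the gas phase came out 29.7 kcal/mol too low. The optimised structure has a single imaginary frequency of 652i cm-1, and the path runs in one stage.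

For the migrating hydrogen the calculation has H1-C1 at 1.10 Å at the reactant end of the path and H1-C1 at 1.18 Å at the transition state. The forecast of 1.36 Å for H1-C1 came out 0.18 Å too long. The nitrogen-nitrogen bond comes with N9-N8 at 1.42 Å at the reactant end of the path and N9-N8 at 1.96 Å at the transition state. The forecast of 1.95 Å for N9-N8 came out 0.01 Å too short, which counts as a hit. The two new bonds stand at C7-N9 at 1.65 Å and N6-H1 at 1.64 Å. The same two bonds then settle at C7-N9 at 1.49 Å at the product end of the path and N6-H1 at 1.02 Å.

How far has each bond come? By bond order is meant the Wiberg bond order in the IAO basis, by charge the IAO charge, at B3LYP-D3(BJ)/def2-SVP. For the two new bonds, the bond order of C7-N9 at the transition state, 0.68, is larger than that of N6-H1, 0.22. For the two bonds that break, the bond order of N9-N8 at the transition state, 0.49, is smaller than that of H1-C1, 0.69. C7-N9 has covered 72% of the way to its product bond order at the transition state, and N6-H1 has covered 24% of the way to its product bond order. H1-C1 has covered 27% of the way to its product bond order, and N9-N8 has covered 52% of the way to its product bond order. At the nitrogen that takes up the hydrogen, the calculation has a charge of -0.52 e on N6 at the reactant end of the path and a charge of -0.66 e on N6 at the transition state. For the carbon that gives it up, the pair is a charge of -0.12 e on C1 at the reactant end of the path and a charge of -0.19 e on C1 at the transition state. Of the stretching of the four forming and breaking bonds in the imaginary mode, N6-H1 makes up 31%, and of the stretching of the four forming and breaking bonds in the imaginary mode, H1-C1 makes up 13%. Along the path C7-N9 changes before N6-H1, and along the path H1-C1 and N6-H1 change together. The four forming and breaking bonds have made 44% of their change in bond order on average at the transition state, and the calculation assigns a synchronicity of 0.72 at the transition state. The blind forecast that the transition state would be central holds: the saddle point is central.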